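Groups on the reacting atoms, straight off the drawing of `C[C:7]#[N+:5][CH2-:3].O=C/[CH:2]=[CH:8]/C(F)(F)F>>C[C:7]1=[N:5][CH2:3][C@H:8](C(F)(F)F)[C@H:2]1C=O`: a methyl group on C7, two hydrogens on C3, a formyl group and one hydrogen on C2, a trifluoromethyl group and one hydrogen on C8. The step drawn here, read from left to right, is a 1,3-dipolar cycloaddition of a nitrile ylide to an alkene. In the ylide `C[C:7]#[N+:5][CH2-:3]` the chain runs C7, N5, C3: C7 is triple-bonded to N5, N5 carries the formal plus charge, and C3, a methylene end bonded to N5, carries the formal minus charge, which leaves the molecule neutral overall. The alkene `O=C/[CH:2]=[CH:8]/C(F)(F)F` has its double bond between C2 and C8, with the formyl group and the trifluoromethyl group trans across it. The aldehyde carbon is bonded directly to C2, and its carbon-oxygen double bond is drawn the same on both sides of the arrow, as are the three carbon-fluorine bonds. Two bonds form: C7-C2 links the methyl-bearing end of the ylide to the formyl-bearing alkene carbon, and C3-C8 links the methylene end to the carbon with the trifluoromethyl group. C2-C8 drops to a single bond. The triple bond of the ylide is drawn as a carbon-nitrogen double bond in the product `C[C:7]1=[N:5][CH2:3][C@H:8](C(F)(F)F)[C@H:2]1C=O`, a neutral molecule with no formal charges and a new five-membered ring of C7, N5, C3, C8 and C2. C2 and C8 are now stereocentres, each with its configuration drawn. In the transition state the formyl carbonyl is s-cis to the reacting C2-C8 double bond. The geometries come from B3LYP-D3(BJ)/def2-SVP; the barriers, electronic energies in the gas phase, count from the complex of the two partners. Counted from the separated molecules this step's barrier at M06-2X/def2-TZVP is negative, -5.9 kcal/mol: the two first bind to a complex 7.7 kcal/mol below them, and the saddle point still lies below where they started; so the barriers here count from that complex. At M06-2X/def2-TZVP this step's barrier is 1.8 kcal/mol, at ωB97M-V/def2-TZVP 1.8 kcal/mol: a move by 0.0 kcal/mol. In its class, 193 steps computed alike, the same change comes to 0.0 kcal/mol in the median and to between -0.3 kcal/mol and +0.5 kcal/mol in eight of ten: this step lies inside that span. Between M06-2X/def2-TZVP and ωB97M-V/def2-TZVP the class's median move is small, 0.0 kcal/mol: on a next step of this class computed alike it is the allowance that counts: 0.5 kcal/mol around the barrier at M06-2X/def2-TZVP with the median added, as in eight of ten or more of these steps. On this step itself 1.8 kcal/mol with the median added gives 1.8 kcal/mol, 0.0 kcal/mol from the 1.8 kcal/mol at ωB97M-V/def2-TZVP: within that allowance; with nothing added the two barriers lie 0.0 kcal/mol apart; this step is one of the 193 steps counted.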